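`C/[N+:9]([CH2-:6])=[CH:7]/[C:8](C)=O.CO[CH:3]=[CH2:2]>>CO[C@H:3]1[C@@H:7]([C:8](C)=O)[N:9](C)[CH2:6][CH2:2]1`

`C/[N+:9]([CH2-:6])=[CH:7]/C.CO[CH:3]=[CH2:2]>>CO[C@@H:3]1[C@H:7](C)[N:9](C)[CH2:6][CH2:2]1`

Taken from left to right as drawn, the one reaction is a 1,3-dipolar cycloaddition of an azomethine ylide to an alkene and so is the other.

Same in both: on the left the alkene, with its methoxy group on C3, and the ylide skeleton, with C6 as a methylene end carrying the negative charge, N9 carrying the positive charge and a methyl group, and N9 double-bonded to C7. Same on the right: one molecule, a five-membered ring running N9, C6, C2, C3, C7, with no formal charges.

Bonds, for both members at once: C7-C3 forms and C6-C2 forms, and these two new bonds close the ring. C3-C2 drops to a single bond, and C7-N9 drops to a single bond. Every atom of the left-hand side is on the right-hand side.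

The one changed group is the substituent on C7. In the acetyl member it is an acetyl group, joined through its carbonyl carbon C8; in the methyl member it is a methyl group. On both sides of each reaction it sits directly on C7, one of the atoms whose bonds change.

Two reaction energies within 1.0 kcal/mol of each other are too close to call; otherwise the more negative one is named as the lower; for both members the reaction energy is taken between the separate, relaxed molecules of the two sides, right-hand side less left-hand side; the four numbers rest on the structures optimised at B3LYP-D3(BJ)/def2-SVP, on which the harmonic frequencies are computed at the same level; the reaction energies compared come from the single level B3LYP-D3(BJ)/def2-SVP, for the gas phase; free energy is meant at 298.15 K, with each molecule as an ideal gas at 1 atm; a product that is one molecule has less free motion than the two reactants had, and only the free energy counts that loss of entropy.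

For the reaction energy in electronic energy the calculation returns -48.3 kcal/mol for the acetyl member and -62.3 kcal/mol for the methyl member, so that the methyl member lies 14.0 kcal/mol lower.

In free energy the acetyl member shows a reaction energy of -30.9 kcal/mol, the methyl member one of -43.4 kcal/mol; the difference comes to 12.5 kcal/mol, and the lower value belongs to the methyl member.

Subtracting the acetyl member's reaction energy from the methyl member's gives the energy of a formal exchange: the methyl member's reaction forwards, the acetyl member's backwards.

The acetyl member's reaction energy shifts by +17.4 kcal/mol between electronic energy and free energy; the methyl member's shifts by +18.9 kcal/mol; the difference between the two changes by 1.5 kcal/mol, from -14.0 kcal/mol to -12.5 kcal/mol.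

Within the class (381 counted pairs from 354 reactions), a reaction energy shifts by 18.6 kcal/mol in the median, a difference by 0.5 kcal/mol (sizes only); eight in ten differences change by 1.0 kcal/mol at most; a lower member can be named in electronic energy in 298 pairs: in free energy the same member is lower in 278, the other in none, and the call is too close in 20; that count includes this pair.

For a pair of the class that was not counted, no correction is applied: the difference in electronic energy is taken over in free energy, and eight times out of ten that misses by 1.0 kcal/mol or less; in 278 of the 298 ranked pairs the lower member stays the same; single reaction energies are shifted at least twice as much, 18.6 kcal/mol against 0.5 kcal/mol in the median; agreement between the two settings is counted; the accuracy of the harmonic treatment is a separate matter.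

In this pair the difference changes by 1.5 kcal/mol, outside the rule's 1.0 kcal/mol; in electronic energy as in free energy, the lower reaction energy belongs to the methyl member.

How often such an estimate holds was counted on some computed cases of the class; for further cases it may hold less often.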